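Exam question: for the step `[CH2:6]=[S+:5][O-:3].C[C:2]#[C:4]c1ccc(C#N)cc1>>C[C:2]1=[C:4](c2ccc(C#N)cc2)[O:3][S:5][CH2:6]1`, which bonds change, in what sequence, and how high is the barrier?

C2 carries a methyl group and C4 a cyanophenyl ring, and the two carbons are joined by a triple bond. C6 is a methylene end doubly bonded to S5, and S5 carries O3, with a positive charge drawn on sulfur and a negative charge on oxygen. Partner A is `[CH2:6]=[S+:5][O-:3]`, which bears O3, S5 and C6, and partner B is `C[C:2]#[C:4]c1ccc(C#N)cc1`, which bears C2 and C4. As drawn, from left to right, this step is a 1,3-dipolar cycloaddition of a sulfine (a thiocarbonyl oxide) to an alkyne.

Two bonds form, C6-C2 and O3-C4. The product `C[C:2]1=[C:4](c2ccc(C#N)cc2)[O:3][S:5][CH2:6]1` contains a ring of five atoms: O3, S5, C6, C2 and C4. C6-S5 drops to a single bond, and the triple bond C2-C4 is drawn double in the product.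

The forecaster reasoned that C6 would be the nucleophilic end of the dipole and that O3 would engage later. The forecaster thought that the cyanophenyl group on C4 would withdraw electrons and direct attack to C2. The methyl group on C2 would oppose this slightly, but the aryl effect would dominate. On this reasoning C6-C2 should run ahead of O3-C4, and O3-C4 should be still long and only beginning to form at the transition state. The forecaster argued that a triple bond would be a poorer dipolarophile than an alkene, and that the sulfine would bring no strong activation to offset that. The forecaster guessed a distance for each forming bond and a height for the barrier.

Now the transition state. The charges are IAO charges and the bond orders are of Wiberg's kind, in the IAO basis, at B3LYP-D3(BJ)/def2-SVP. The optimised saddle point has lengths of 2.05 Å for C6-C2 and 2.58 Å for O3-C4 at the transition state. The forecast of 2.15 Å for C6-C2 was 0.10 Å too long, which counts as a hit. For the carbon-oxygen distance, the forecast of 2.45 Å for O3-C4 was 0.13 Å too short, which counts as a hit. The finished ring has C6-C2 at 1.51 Å at the product end of the path and O3-C4 at 1.37 Å.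

How far has each forming bond come? The saddle point shows C6-C2 with a bond order of 0.43 at the transition state and O3-C4 with a bond order of 0.17. In terms of progress, C6-C2 stands at 42% of its change in bond order, while O3-C4 stands at 16% of its change in bond order. Among the bonds present from the start, the same structure has C6-S5 with a bond order of 1.33, C2-C4 with a bond order of 2.36 and S5-O3 with a bond order of 1.21. Along the path C6-C2 changes before O3-C4. On the sequence, the blind forecast that C6-C2 would be further along than O3-C4 at the transition state holds: at the transition state, O3-C4 is less advanced than C6-C2.

What motion carries the system across the saddle point? The structure has a single imaginary frequency of 422i cm-1. C6-C2 makes up 94% of the stretching of the two forming bonds in the imaginary mode, and O3-C4 makes up 6% of the stretching of the two forming bonds in the imaginary mode.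

Where does this point lie on the path? The transition state is early, and the two forming bonds have made 29% of their change in bond order on average at the transition state. How many stages does the path have? The path has a single stage.

That leaves the energy. What follows is electronic energy at ωB97M-V/def2-TZVP on geometries from B3LYP-D3(BJ)/def2-SVP in the gas phase wherever nothing else is named, with each barrier counted from the complex of the two partners. The calculation gives a barrier in electronic energy above the complex of the two partners at ωB97M-V/def2-TZVP//B3LYP-D3(BJ)/def2-SVP in the gas phase that comes to 27.3 kcal/mol. The blind forecast of 21.0 kcal/mol for the barrier in electronic energy above the complex of the two partners at ωB97M-V/def2-TZVP//B3LYP-D3(BJ)/def2-SVP in the gas phase was 6.3 kcal/mol too low. The step ends with a reaction energy in electronic energy between the minima at the two ends of the path at ωB97M-V/def2-TZVP//B3LYP-D3(BJ)/def2-SVP in the gas phase that comes to -45.1 kcal/mol.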